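At the reactant end of the path there are two separate molecules: `[CH2:8]=[N+:1]=[N-:4]`, with its chain of atoms C8, N1 and N4, and `C[C:5]#[C:9]c1ncco1`, with the triple bond C9-C5. In the diazo compound, C8 is a methylene end, double-bonded to N1, which carries a formal positive charge, while N4 at the other end of the chain carries a formal negative charge. In the alkyne, C5 bears a methyl group and C9 bears an oxazole ring, joined through the ring carbon that lies between its oxygen and its nitrogen.

The reaction as drawn is `[CH2:8]=[N+:1]=[N-:4].C[C:5]#[C:9]c1ncco1>>C[C:5]1=[C:9](c2ncco2)[CH2:8][N:1]=[N:4]1`.

The step drawn here, read from left to right, is a 1,3-dipolar cycloaddition of a diazo compound to an alkyne.

Reading the two sides against each other, two bonds form: C8-C9 joins the methylene carbon to the carbon bearing the oxazole ring, and N4-C5 joins the terminal nitrogen to the carbon bearing the methyl group. The two ends of the chain reach the two ends of the triple bond, so a ring closes. The new ring of the product as drawn has five members. C8-N1 drops to a single bond, and C9-C5, triple on the left, is drawn double on the right. N1-N4 is drawn double on both sides. The product as drawn carries no formal charges.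

The drawings leave open where on the path the energy peaks, how high that peak stands and how far the bonds have come there. Unless something else is named, an energy here is an electronic energy at B3LYP-D3(BJ)/def2-SVP in the gas phase and a barrier is counted from the complex of the two partners. Bond orders are Wiberg bond orders in the IAO basis.

Where does the transition state lie? 31% of the stretch of the path in which the bonds change lies before the transition state. The pairs of atoms to look at are C8 with C9 and N4 with C5. In the calculation, 31% of the way along the stretch of the path in which the bonds change, the electronic energy at B3LYP-D3(BJ)/def2-SVP in the gas phase lies 17.6 kcal/mol above the complex of the two partners; C8-C9 measures 2.23 Å (bond order 0.29), N4-C5 measures 2.40 Å (0.23).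

How high is the barrier? The computed barrier is a 17.6 kcal/mol barrier at B3LYP-D3(BJ)/def2-SVP in the gas phase, in electronic energy, above the complex of the two partners. Beside it stands a 17.8 kcal/mol barrier at ωB97M-V/def2-TZVP//B3LYP-D3(BJ)/def2-SVP in the gas phase, in electronic energy, above the complex of the two partners.

How far have the bond changes come at the transition state? Judged by how far the bond changes have come at the transition state, 24% on average (under 40% early, over 60% late), the transition state is early; the per cent of the stretch says where it lies on the way, which is another measure. The path runs in one stage.

Attention then returns to C8-C9 and N4-C5: 97% of the way along the stretch of the path in which the bonds change, the electronic energy at B3LYP-D3(BJ)/def2-SVP in the gas phase lies 36.1 kcal/mol below the complex of the two partners; C8-C9 measures 1.53 Å (bond order 0.98), N4-C5 measures 1.58 Å (0.98). At 97% of that stretch the path is not yet at its end: the energy there lies 14.6 kcal/mol above the minimum at the product end of the path. The calculation gives a -50.7 kcal/mol reaction energy at B3LYP-D3(BJ)/def2-SVP in the gas phase, in electronic energy, between the minima at the two ends of the path.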